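`CC(=O)c1ccc([CH2:6][CH2:5][O:8][C:4](C)=[O:1])cc1`

Let us start with what is drawn on the board. C6 carries H6 and the benzene ring with its acetyl group. Next to it stands C5, a methylene end that holds the ester oxygen O8. O8 is bound to C4, the carbonyl carbon, which also bears a methyl group and its second oxygen, O1.

The step as drawn is `CC(=O)c1ccc([CH2:6][CH2:5][O:8][C:4](C)=[O:1])cc1>>C[C:4]([OH:1])=[O:8].CC(=O)c1ccc([CH:6]=[CH2:5])cc1`. As drawn, from left to right, this step is an ester pyrolysis (syn elimination of an acid from a carboxylic or carbonic ester).

Reading across the arrow, H6-O1 forms, while H6-C6 and C5-O8 break. C6-C5 rises to a double bond, O8-C4 rises to a double bond, and C4-O1 drops to a single bond. At the saddle point the reacting atoms form a ring of six atoms. We have that saddle point and the minima on both sides from optimisation at B3LYP-D3(BJ)/def2-SVP, and every other level is a single point on those geometries.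

So we have three questions on the board. How high is the barrier at each level? How large is the reaction energy at each? And how far does each barrier stand from the value at the geometry's own level?

Here the level is B3LYP-D3(BJ)/def2-SVP in the gas phase, energies are told in electronic energy and a barrier is measured from the reactant at its lowest located minimum, save where something else is named. At the geometry's own level the calculation finds a barrier that comes to 44.4 kcal/mol above the reactant at its lowest located minimum, in electronic energy at B3LYP-D3(BJ)/def2-SVP in the gas phase. The single points begin with a barrier that comes to 47.6 kcal/mol above the reactant at its lowest located minimum, in electronic energy at B3LYP-D3(BJ)/6-31G(d)//B3LYP-D3(BJ)/def2-SVP in the gas phase. The next one brings a barrier that comes to 44.2 kcal/mol above the reactant at its lowest located minimum, in electronic energy at B3LYP-D3(BJ)/def2-TZVP//B3LYP-D3(BJ)/def2-SVP in the gas phase. Then comes a barrier that comes to 49.6 kcal/mol above the reactant at its lowest located minimum, in electronic energy at M06-2X/def2-TZVP//B3LYP-D3(BJ)/def2-SVP in the gas phase. The remaining single point carries a barrier that comes to 48.6 kcal/mol above the reactant at its lowest located minimum, in electronic energy at ωB97X-D/def2-TZVP//B3LYP-D3(BJ)/def2-SVP in the gas phase.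

What separates `CC(=O)OCCc1ccc(C(C)=O)cc1` from `CC(=O)O` and `C=Cc1ccc(C(C)=O)cc1`? At the geometry's own level we have a reaction energy of 18.0 kcal/mol between the separate, relaxed molecules of the two sides, in electronic energy at B3LYP-D3(BJ)/def2-SVP in the gas phase. The single points, in the same sequence, open with a reaction energy of 21.4 kcal/mol between the separate, relaxed molecules of the two sides, in electronic energy at B3LYP-D3(BJ)/6-31G(d)//B3LYP-D3(BJ)/def2-SVP in the gas phase. Next stands a reaction energy of 12.9 kcal/mol between the separate, relaxed molecules of the two sides, in electronic energy at B3LYP-D3(BJ)/def2-TZVP//B3LYP-D3(BJ)/def2-SVP in the gas phase. After it we write down a reaction energy of 16.0 kcal/mol between the separate, relaxed molecules of the two sides, in electronic energy at M06-2X/def2-TZVP//B3LYP-D3(BJ)/def2-SVP in the gas phase. The remaining entry on the board is a reaction energy of 16.0 kcal/mol between the separate, relaxed molecules of the two sides, in electronic energy at ωB97X-D/def2-TZVP//B3LYP-D3(BJ)/def2-SVP in the gas phase.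

Now we return to the barriers and take the shifts one at a time. From B3LYP-D3(BJ)/def2-SVP to B3LYP-D3(BJ)/6-31G(d)//B3LYP-D3(BJ)/def2-SVP the barrier, counted from the reactant at its lowest located minimum, rises by 3.2 kcal/mol; both barriers are in electronic energy in the gas phase. Next, from B3LYP-D3(BJ)/def2-SVP to B3LYP-D3(BJ)/def2-TZVP//B3LYP-D3(BJ)/def2-SVP the barrier, counted from the reactant at its lowest located minimum, moves by 0.2 kcal/mol: the two values count as about the same; both barriers are in electronic energy in the gas phase. Then, from B3LYP-D3(BJ)/def2-SVP to M06-2X/def2-TZVP//B3LYP-D3(BJ)/def2-SVP the barrier, counted from the reactant at its lowest located minimum, rises by 5.2 kcal/mol; both barriers are in electronic energy in the gas phase. And finally, from B3LYP-D3(BJ)/def2-SVP to ωB97X-D/def2-TZVP//B3LYP-D3(BJ)/def2-SVP the barrier, counted from the reactant at its lowest located minimum, rises by 4.2 kcal/mol; both barriers are in electronic energy in the gas phase.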